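Notes to self on this step: `[nH]1c(c(nc1-c1ccccc1)-c1c[n:5]ncc1)-c1ccc(c(O)c1)Cl.c1(F)ccc([CH2:8][Br:7])cc1>>n1[n+:5]([CH2:8]c2ccc(F)cc2)cc(-c2c([nH]c(-c3ccccc3)n2)-c2ccc(c(O)c2)Cl)cc1.[Br-:7]`.

The forecaster pictured the lone pair of N5 attacking C8 from the back. The step is a halide displacement at carbon by the ring nitrogen of a pyridine-type ring. N5 belongs to a six-membered ring with a second nitrogen beside it. That ring is attached to a five-membered ring with two nitrogens, which also carries a phenyl group and a ring with hydroxyl and chloro groups. C8 is the methylene carbon of the fluorobenzyl bromide and carries Br7. N5-C8 forms and C8-Br7 breaks. On the right N5 bears a formal positive charge and Br7 is a bromide anion, so two neutral reactants give a cation and an anion.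

The forecaster reasoned that nothing around the pair would absorb that charge separation. It thought this would push the barrier up. The benzylic carbon should bring the barrier down, since the ring would conjugate with it and tolerate cationic character. Bromide should help as a good leaving group. The forecaster thought the imidazole of the large substrate could help spread the positive charge through the diazine ring. Against this, a pyridazine nitrogen should be a weaker nucleophile than a pyridine nitrogen. The forecaster assumed that contacts between the partners would be partly lost at the saddle point, and that this would raise the barrier. For the geometry, the forecaster expected the carbon-bromine bond to be clearly stretched at the transition state. It expected the forming nitrogen-carbon bond to be longer there than in the product. The forecaster concluded with one figure for the barrier and one length for each changing bond.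

The neural network potential OrbMol v2 yielded both geometries and energies. Turning to the calculation, barriers count from the complex of both partners, as gas-phase electronic energy, unless said otherwise. The calculation lands on a barrier of 28.5 kcal/mol. The blind forecast of 22.0 kcal/mol for the barrier turned out 6.5 kcal/mol too low. One initial conformer stands behind the barrier.

Now the saddle point itself. Its geometry has N5-C8-Br7 at 168° in the transition structure. GFN2-xTB yielded charges and Wiberg bond orders. The two bonds that change show an N5-C8 bond order of 0.40 at the saddle point and a C8-Br7 bond order of 0.40.

Next, the lengths. For the new bond, the optimised structures have N5-C8 at 1.49 Å at the product end and N5-C8 at 1.91 Å at the saddle point. The forecast of 2.05 Å for N5-C8 lay 0.14 Å too long.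

Over to the bromide side, where the computed structures have a C8-Br7 length of 1.97 Å at the start of the path and C8-Br7 at 2.58 Å at the transition state. The forecast of 2.50 Å for C8-Br7 lay 0.08 Å too short. The potential was trained to match ωB97M-V in def2-TZVPD.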